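`N#Cc1ccc[c:5]([N+:2]#[C-:4])c1`

Student: How does the isocyano group on this ring turn itself round into a cyano group, and where on the way is the top of the hill?

Tutor: Start with the bonds that have to be made and broken. C5-C4 forms, and C5-N2 breaks. That is the whole list. The reactant is `N#Cc1ccc[c:5]([N+:2]#[C-:4])c1`, a benzene ring that carries an isocyano group on the ring carbon C5 and, at the meta position, a cyano group that takes no part. In the isocyano group the nitrogen N2 is the atom attached to C5; it is drawn with a formal positive charge, and the terminal carbon C4 with a formal negative charge. The product is `N#Cc1ccc[c:5]([C:4]#[N:2])c1`, where the same two atoms are still joined by a triple bond, but now C4 is the atom attached to C5 and N2 is the terminal one. The formal charges are gone. So the two-atom unit has to swing about C5, giving up one point of attachment and taking up the other.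

The drawings leave several things open. How high is the top of the path? Where does the transition state lie along the stretch in which the bonds change? And what do the two distances to C5 look like on either side of it?

Two conventions before any number. On energies, what follows is electronic energy at B3LYP-D3(BJ)/def2-SVP in the gas phase wherever nothing else is named, with each barrier counted from the minimum at the reactant end of the path. On the bonding, the bond orders are of Wiberg's kind, in the IAO basis.

Now walk along the path from the reactant end and stop in the middle of the stretch. What to look at there is C5 and its two neighbours in the migrating unit, N2 and C4, each with its distance and its bond order. In the calculation, at 50% of the stretch of the path in which the bonds change the electronic energy at B3LYP-D3(BJ)/def2-SVP in the gas phase is 40.7 kcal/mol above the minimum at the reactant end of the path, with C5-C4 at 1.73 Å (bond order 0.51), C5-N2 at 1.64 Å (0.63).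

Where is the transition state relative to that stop? The computed path says that the transition state lies at 62% of the stretch of the path in which the bonds change. As a description of its character, judged by how far the bond changes have come, the transition state is central.

You may also ask about each bond taken by itself. For the new attachment, C5-C4 reaches half of its change at 54% of the stretch of the path in which the bonds change. For the old one, C5-N2 reaches half of its change at 57% of that stretch. As to the shape of the whole event, along the path the bonds change in one stage.

Next, go past the top and stop again on the product side. Look at the same triangle of atoms, C5, N2 and C4, and read the same four quantities beside the energy. There, at 76% of the stretch of the path in which the bonds change the electronic energy at B3LYP-D3(BJ)/def2-SVP in the gas phase is 39.5 kcal/mol above the minimum at the reactant end of the path, with C5-C4 at 1.57 Å (bond order 0.83), C5-N2 at 1.94 Å (0.26).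

That leaves your question on the height of the hill. At the top, the optimised path has a 42.4 kcal/mol barrier in electronic energy above the minimum at the reactant end of the path at B3LYP-D3(BJ)/def2-SVP in the gas phase. A second treatment of the energy on the same geometries yields a 37.3 kcal/mol barrier in electronic energy above the minimum at the reactant end of the path at ωB97M-V/def2-TZVP//B3LYP-D3(BJ)/def2-SVP in the gas phase.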